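`C1CC([C@@H:7]2O[CH2:3][CH:9]=[CH:4]2)C1`

The forecaster pictured H7 and H3 leaving the ring together as its double bond shifted.

The reactant, `C1CC([C@@H:7]2O[CH2:3][CH:9]=[CH:4]2)C1`, is a five-membered ring of four carbons and one oxygen. C7 carries the cyclobutyl group and H7, C3 carries H3 and a second hydrogen, and C9 and C4 share the double bond. Both C7 and C3 are joined to the ring oxygen. H7-C7 and C3-H3 break, and H7-H3 forms. C7-C4 rises to a double bond, C9-C3 rises to a double bond, and C4-C9 drops to a single bond. The cyclobutyl group stays on C7, and C3 keeps its second hydrogen.

As drawn, from left to right, this step is a loss of dihydrogen from a five-membered ring (a 1,4-elimination across the ring).

The forecaster reasoned that the main cost would lie in stretching two carbon-hydrogen bonds while the new bond between the hydrogens was only partly formed. It reasoned that the small ring would keep the two hydrogens from meeting in an ideal line-up. The forecaster argued that the ring oxygen should help a little by easing electron deficiency at the reacting carbons. It thought that the cyclobutyl group on C7 should make H7 somewhat more willing to leave than H3. The forecaster concluded with one figure for the barrier.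

The forecaster expected both carbon-hydrogen bonds to be strongly stretched at the transition state. It reasoned that H7-C7 should be a little shorter than C3-H3 because cleavage at the tertiary C7 should be more advanced in electronic terms, but it had the rule backwards, as more advanced cleavage means a longer bond. It thought that the new bond between the hydrogens would still be short of its final length and that the new ring would be only partly developed. The forecaster concluded that the transition state should be central.

Now the calculation. For everything that comes next, the level is ωB97M-V/def2-TZVP//B3LYP-D3(BJ)/def2-SVP in the gas phase and the energies are given in electronic energy, unless something else is named; a barrier is counted from the reactant at its lowest located minimum. The overall step carries a reaction energy of 13.3 kcal/mol in electronic energy between the separate, relaxed molecules of the two sides at ωB97M-V/def2-TZVP//B3LYP-D3(BJ)/def2-SVP in the gas phase. The climb to the transition state is a barrier in electronic energy above the reactant at its lowest located minimum at ωB97M-V/def2-TZVP//B3LYP-D3(BJ)/def2-SVP in the gas phase that comes to 53.1 kcal/mol. The blind forecast of 48.0 kcal/mol for the barrier in electronic energy above the reactant at its lowest located minimum at ωB97M-V/def2-TZVP//B3LYP-D3(BJ)/def2-SVP in the gas phase was 5.1 kcal/mol too low.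

The saddle point has a single imaginary frequency of 1587i cm-1, and H7-H3 makes up 53% of the stretching of the three forming and breaking bonds in the imaginary mode. Along the path the bonds change in one stage.

Take the bond at the substituted carbon. The calculation starts with H7-C7 measuring 1.11 Å at the reactant end of the path, and next comes H7-C7 measuring 1.52 Å at the transition state. The forecast of 1.47 Å for H7-C7 was 0.05 Å too short, which counts as a hit.

The other ring carbon is C3. Here the optimised structures have C3-H3 measuring 1.11 Å at the reactant end of the path, and then C3-H3 measuring 1.49 Å at the transition state. The forecast of 1.52 Å for C3-H3 was 0.03 Å too long, which counts as a hit.

Between the two hydrogens, the path has H7-H3 measuring 1.06 Å, then H7-H3 measuring 0.76 Å at the product end of the path.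

Lengths are one measure, and the electrons give another. Charges are IAO charges and bond orders are Wiberg bond orders in the IAO basis, at B3LYP-D3(BJ)/def2-SVP. For the two leaving hydrogens, the calculation starts with H7 with a charge of 0.12 e at the reactant end of the path and H3 with a charge of 0.12 e. Next come H7 with a charge of -0.01 e at the transition state and H3 with a charge of 0.01 e.

How far have the bonds come? The new bond stands at H7-H3 with a bond order of 0.42. The bond order of H7-C7 at the transition state, 0.45, and that of C3-H3, 0.47, are about the same. Around the ring, the computed structure has C7-C4 with a bond order of 1.22 at the transition state, C9-C3 with a bond order of 1.24 and C4-C9 with a bond order of 1.63.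

H7-C7 has covered 51% of the way to its product bond order, and C3-H3 has covered 49% of the way to its product bond order. H7-C7 and C3-H3 are about equally far along at the transition state. H7-H3 has covered 42% of the way to its product bond order at the transition state. The three forming and breaking bonds have made 47% of their change in bond order on average. The blind forecast that the transition state would be central holds: the transition state is central.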